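Let us look at what sits on the reacting atoms in `CC/[CH:6]=[N+:8](/C)[O-:1].FC(F)C[C:7]#[CH:5]>>CC[C@@H:6]1[N:8](C)[O:1][CH:5]=[C:7]1CC(F)F`. On the left, C6 carries one hydrogen and an ethyl group and is double-bonded to N8. N8 carries a methyl group and O1, with a formal plus on N8 and a formal minus on O1. In the alkyne, C5 is the terminal carbon with its hydrogen, and C7 carries a methylene group whose neighbour holds two fluorines.

The step drawn here, read from left to right, is a 1,3-dipolar cycloaddition of a nitrone to an alkyne.

C6-C7 forms and O1-C5 forms, and these two new bonds close a ring of O1, N8, C6, C7 and C5. C6-N8 drops to a single bond. C7-C5 is drawn triple on the left and double in the ring.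

How high is the climb to the saddle point? And which of the several numbers for that one saddle point do we mean when we say the barrier?

The setting, unless another is named: electronic energy, ωB97M-V/def2-TZVP//B3LYP-D3(BJ)/def2-SVP, the gas phase, with a barrier measured from the separated molecules. We start from the bare electronic energy, where the calculation gives a 13.9 kcal/mol barrier at ωB97M-V/def2-TZVP//B3LYP-D3(BJ)/def2-SVP in the gas phase, in electronic energy, above the separated molecules. Zero-point energy is the next entry on the board, with a 15.1 kcal/mol barrier at ωB97M-V/def2-TZVP//B3LYP-D3(BJ)/def2-SVP in the gas phase, in electronic energy with zero-point energy, above the separated molecules. For the enthalpy we write a 14.6 kcal/mol barrier at ωB97M-V/def2-TZVP//B3LYP-D3(BJ)/def2-SVP in the gas phase, in enthalpy, above the separated molecules. Free energy comes next, and here we have a 28.0 kcal/mol barrier at ωB97M-V/def2-TZVP//B3LYP-D3(BJ)/def2-SVP in the gas phase, in free energy (harmonic, 1 atm), above the separated molecules. With the low modes treated separately, the entry is a 28.8 kcal/mol barrier at ωB97M-V/def2-TZVP//B3LYP-D3(BJ)/def2-SVP in the gas phase, in free energy (low modes after Grimme, 1 atm), above the separated molecules.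

What about the standard state? A standard state is the reference concentration or pressure at which each species is taken to stand when its free energy is quoted, and for dissolved molecules it is a fixed concentration. At the molar standard state, the harmonic treatment gives a 26.1 kcal/mol barrier at ωB97M-V/def2-TZVP//B3LYP-D3(BJ)/def2-SVP in the gas phase, in free energy (harmonic, 1 M), above the separated molecules. With the low modes treated separately, this standard state carries a 26.9 kcal/mol barrier at ωB97M-V/def2-TZVP//B3LYP-D3(BJ)/def2-SVP in the gas phase, in free energy (low modes after Grimme, 1 M), above the separated molecules.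

Now we return to electronic energy, hold the structures still, and change the functional and the basis set. Keeping the structures of the saddle point and of the minima on both sides as B3LYP-D3(BJ)/def2-SVP gave them, the barrier in electronic energy above the separated molecules in the gas phase is 8.3 kcal/mol at B3LYP-D3(BJ)/def2-SVP, 14.2 kcal/mol at B3LYP-D3(BJ)/def2-TZVP, 7.1 kcal/mol at PBE0-D3(BJ)/def2-SVP, 12.2 kcal/mol at PBE0-D3(BJ)/def2-TZVP and 13.9 kcal/mol at ωB97M-V/def2-TZVP. Keeping the functional and changing the basis set, from B3LYP-D3(BJ)/def2-SVP to B3LYP-D3(BJ)/def2-TZVP//B3LYP-D3(BJ)/def2-SVP the barrier, counted from the separated molecules, rises by 5.9 kcal/mol; both barriers are in electronic energy in the gas phase. Changing the functional alone, from B3LYP-D3(BJ)/def2-SVP to PBE0-D3(BJ)/def2-SVP//B3LYP-D3(BJ)/def2-SVP the barrier, counted from the separated molecules, falls by 1.2 kcal/mol; both barriers are in electronic energy in the gas phase. Changing both, from B3LYP-D3(BJ)/def2-SVP to PBE0-D3(BJ)/def2-TZVP//B3LYP-D3(BJ)/def2-SVP the barrier, counted from the separated molecules, rises by 3.9 kcal/mol; both barriers are in electronic energy in the gas phase.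

Where does the step lead? It leads to the five-membered ring of the product. We close the path with a -43.3 kcal/mol reaction energy at ωB97M-V/def2-TZVP//B3LYP-D3(BJ)/def2-SVP in the gas phase, in electronic energy, between the minima at the two ends of the path. Beside it stands a -41.5 kcal/mol reaction energy at B3LYP-D3(BJ)/def2-SVP in the gas phase, in electronic energy, between the minima at the two ends of the path.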